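`C[N+:2]([C-:6](c1ccncc1)[CH:8]=[CH2:9])=[CH2:1]`

How much does the barrier of this step differ between two kinds of calculation, and what do I allow for on a next step of its kind?

Start with the groups as drawn, a methyl group on N2 and, on C6, a pyridine ring joined through the ring carbon opposite its nitrogen, in this reaction: `C[N+:2]([C-:6](c1ccncc1)[CH:8]=[CH2:9])=[CH2:1]>>C[N:2]1[C:6](c2ccncc2)=[CH:8][CH2:9][CH2:1]1`. The step drawn here, read from left to right, is a 1,5-electrocyclisation of a C-vinyl azomethine ylide.

Take the reactant atom by atom. N2 carries the positive formal charge and has three partners: the methyl group, C1 through a double bond and C6 through a single bond. C1 is a methylene end with two hydrogens. C6 carries the negative formal charge and is bonded to N2, to the pyridine ring and to C8. C8 bears one hydrogen and is joined by a double bond to C9, a second methylene end. The reacting atoms make a chain of five, running C1, N2, C6, C8, C9, with a methylene end at each terminus. The pyridine ring and the methyl group stand on this chain, and none of their own bonds is among those that change.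

Four bonds change. C1-C9 forms, joining the two methylene ends. N2-C1 drops to a single bond. C8-C9 drops to a single bond. C6-C8 rises to a double bond. No hydrogen changes its place between the two drawn structures.

The product is neutral, with a new five-membered ring of N2, C1, C9, C8 and C6; its ring double bond stands at C6, which still bears the pyridine ring, and N2 keeps the methyl group.

Both barriers are electronic energies in the gas phase, counted from the reactant at its lowest located minimum, on geometries from B3LYP-D3(BJ)/def2-SVP. 10.8 kcal/mol at B3LYP-D3(BJ)/def2-SVP, 11.2 kcal/mol at B3LYP-D3(BJ)/def2-TZVP: this step's barrier moves by +0.4 kcal/mol between the two. The class's own record, 93 steps computed alike: a median move of +0.5 kcal/mol, eight of ten from +0.3 kcal/mol to +1.0 kcal/mol: this step lies inside that span. A small median move, +0.5 kcal/mol: what counts on a next step of this class computed alike is the allowance, 0.5 kcal/mol around the barrier at B3LYP-D3(BJ)/def2-SVP with the median added: it held in eight of ten or more of these steps. For this step too the sum came within the allowance: 11.3 kcal/mol, 0.1 kcal/mol from its barrier at B3LYP-D3(BJ)/def2-TZVP; taken as it is, the barrier at B3LYP-D3(BJ)/def2-SVP misses that at B3LYP-D3(BJ)/def2-TZVP by 0.4 kcal/mol; this step is one of the 93 steps counted.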